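What sits at the reacting atoms of this step, and which bonds change between them?

Let us begin with the groups drawn on those atoms in `CCC(=O)[C:4]#[N+:6][S-:1].FC(F)(F)[N:3]=[CH2:2]>>CCC(=O)[C:4]1=[N:6][S:1][CH2:2][N:3]1C(F)(F)F`. The step drawn here, read from left to right, is a 1,3-dipolar cycloaddition of a nitrile sulfide to an imine.

Take the left side. In the nitrile sulfide `CCC(=O)[C:4]#[N+:6][S-:1]`, C4 carries a propanoyl group, a carbonyl with an ethyl group on it, and a triple bond to N6. N6 bears the formal positive charge and is bonded to S1, which bears the formal negative charge and has no other neighbour. In the imine `[CH2:2]=[N:3]C(F)(F)F`, C2 is a methylene end with two hydrogens, double-bonded to N3, and N3 carries the trifluoromethyl group.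

The right side is one molecule, `CCC(=O)[C:4]1=[N:6][S:1][CH2:2][N:3]1C(F)(F)F`. It holds a five-membered ring of two carbons, two nitrogens and one sulfur, with no formal charge drawn anywhere. Two bonds form: C4-N3 and S1-C2. Neither reactant loses a bond outright. C4-N6, triple on the left, is drawn double on the right, and N3-C2 drops to a single bond. C4 and N3, each with its group, are now neighbours.

A reaction energy is the difference between the separate, relaxed molecules of the two sides; both levels are run on one set of geometries, from B3LYP-D3(BJ)/def2-SVP; all energies are electronic energies in the gas phase. This step's reaction energy is -43.9 kcal/mol at M06-2X/def2-TZVP and -48.4 kcal/mol at ωB97M-V/def2-TZVP: the reaction energy shifts by -4.5 kcal/mol. Over 71 counted steps of this class, shifts run from -5.2 kcal/mol to -3.7 kcal/mol in eight cases of ten, with a median of -4.5 kcal/mol; this step, one of those counted, lies inside that span. For a further step in this class, the class's rule gives that step's reaction energy at ωB97M-V/def2-TZVP as the one at M06-2X/def2-TZVP less 4.5 kcal/mol; 0.8 kcal/mol is the margin, that span's farthest reach from its median; what the margin covers is the shift's spread among the counted steps, not the error of either level. Worked on this step, -43.9 kcal/mol less 4.5 kcal/mol makes -48.4 kcal/mol: the value at ωB97M-V/def2-TZVP, to the tenth; if the 4.5 kcal/mol is left out, the gap comes to 4.5 kcal/mol.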